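`C/[N+:1]([CH2-:6])=[CH:4]/C#N.CS[C:7]#[C:3]C`

Must C4-C7 and C6-C3 be made, and does anything have to break, in `C/[N+:1]([CH2-:6])=[CH:4]/C#N.CS[C:7]#[C:3]C>>CS[C:7]1=[C:3](C)[CH2:6][N:1](C)[C@H:4]1C#N`?

The step drawn here, read from left to right, is a 1,3-dipolar cycloaddition of an azomethine ylide to an alkyne.

Yes: two bonds form, C4-C7 and C6-C3, and no atom leaves its partner. Take the left side one molecule at a time. The ylide is a chain of three heavy atoms, C6, N1 and C4, with a cyano group at its far end. C6 is a methylene end with a formal minus charge. N1 bears a formal plus charge, a methyl group and a double bond to C4. C4 carries one hydrogen and the cyano group. The alkyne has its triple bond between C7 and C3, with a methylthio group on C7 and a methyl group on C3. The right side is a single molecule, in which C4-C7 and C6-C3 close a five-membered ring of N1, C6, C3, C7 and C4. C7-C3 is a double bond there. N1 is neutral, with three single bonds, and C6 is an uncharged ring methylene. C4 is a stereocentre, drawn with one configuration, and its four partners are the hydrogen, the cyano carbon, N1 and C7.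

By reaction energy is meant the difference between the separate, relaxed molecules of the two sides; the comparison is of electronic energies in the gas phase; both levels are run on one set of geometries, from B3LYP-D3(BJ)/def2-SVP. For this step the calculation gives a reaction energy of -63.5 kcal/mol at B3LYP/def2-SVP and of -72.7 kcal/mol at B3LYP-D3(BJ)/def2-SVP: a shift of -9.2 kcal/mol. Within the class, over 482 counted steps, the shift has its median at -7.4 kcal/mol; -9.2 kcal/mol to -6.0 kcal/mol holds eight of ten; this step is among those counted and lies at the lower end of that span. Given a further step of the class, take 7.4 kcal/mol off its reaction energy at B3LYP/def2-SVP to estimate the one at B3LYP-D3(BJ)/def2-SVP, give or take 1.8 kcal/mol (how far that span reaches from its median); such a margin covers the move from one level to the other and says nothing of the error left at the second. On this step: -63.5 kcal/mol less 7.4 kcal/mol gives -70.9 kcal/mol; the value computed at B3LYP-D3(BJ)/def2-SVP is -72.7 kcal/mol, a gap of 1.8 kcal/mol, inside the margin.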